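In the diene `CO/[CH:4]=[CH:7]/[CH:6]=[CH2:5]` a methoxy group sits on C4, one end of the four-carbon chain, while the other end, C5, is a plain methylene end. In the dienophile `O=[N+]([O-])/[CH:2]=[CH:8]/C(F)(F)F` a nitro group sits on C2 and a trifluoromethyl group on C8. Each carbon of that double bond bears one group.

Two ways of joining the ends exist. In the ortho paths C5-C8 and C4-C2 form, and the endo ortho path is drawn as `CO/[CH:4]=[CH:7]/[CH:6]=[CH2:5].O=[N+]([O-])/[CH:2]=[CH:8]/C(F)(F)F>>CO[C@H:4]1[CH:7]=[CH:6][CH2:5][C@H:8](C(F)(F)F)[C@H:2]1[N+](=O)[O-]`. In the meta paths C5-C2 and C4-C8 form, and the exo meta path is drawn as `CO/[CH:4]=[CH:7]/[CH:6]=[CH2:5].O=[N+]([O-])/[CH:2]=[CH:8]/C(F)(F)F>>CO[C@H:4]1[CH:7]=[CH:6][CH2:5][C@H:2]([N+](=O)[O-])[C@H:8]1C(F)(F)F`. The ortho product has the carbon bearing the methoxy group bonded to the carbon bearing the nitro group. The meta product has it bonded to the carbon bearing the trifluoromethyl group. Each connectivity has an endo and an exo path, named with the nitro group as the reference group. On every path a ring of six atoms closes, C6-C7 rises to a double bond, and C5-C6, C7-C4 and C8-C2 each drop to a single bond.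

From the structures alone, polarity should decide the connectivity. The forecaster reasoned that the methoxy group would push electron density to C5. It reasoned that the nitro group would pull density from C8 and that the trifluoromethyl group would deplete C8 further. The forecaster judged that C5 with C8 and C4 with C2 would be the best match, and that the meta paths would pay a clear price for pairing mismatched ends. For endo against exo the forecaster argued that the flat, polar nitro group could interact attractively with the developing pi system of the diene, and that the trifluoromethyl group would offer nothing of the kind. The forecaster expected that the barriers would rise in the order endo ortho, exo ortho, endo meta, exo meta.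

Unless something else is named, barriers are counted from the separated molecules and given in electronic energy, in the gas phase, at ωB97M-V/def2-TZVP//B3LYP-D3(BJ)/def2-SVP. Turning to the four barriers, the blind forecast that the barriers would rise in the order the endo ortho path, the exo ortho path, the endo meta path and the exo meta path holds as far as the calculation tells them apart: in rising order of the barrier in electronic energy above the separated molecules at ωB97M-V/def2-TZVP//B3LYP-D3(BJ)/def2-SVP in the gas phase: the endo ortho path, 8.1 kcal/mol, and the exo ortho path, 8.8 kcal/mol, about the same; the exo meta path, 12.7 kcal/mol, and the endo meta path, 12.8 kcal/mol, about the same.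

Within the ortho connectivity, the barrier in electronic energy above the separated molecules at ωB97M-V/def2-TZVP//B3LYP-D3(BJ)/def2-SVP in the gas phase of the exo ortho path and that of the endo ortho path lie 0.7 kcal/mol apart, which counts as about the same. The endo ortho path and the exo ortho path lie too close to name a winner. Across the two connectivities, the barrier in electronic energy above the separated molecules at ωB97M-V/def2-TZVP//B3LYP-D3(BJ)/def2-SVP in the gas phase of the exo meta path lies 4.6 kcal/mol above that of the endo ortho path. For the other meta path, the barrier in electronic energy above the separated molecules at ωB97M-V/def2-TZVP//B3LYP-D3(BJ)/def2-SVP in the gas phase of the endo meta path lies 4.7 kcal/mol above that of the endo ortho path. The series as a whole comes to a range of 4.7 kcal/mol between the lowest and the highest value of the barrier in electronic energy above the separated molecules at ωB97M-V/def2-TZVP//B3LYP-D3(BJ)/def2-SVP in the gas phase in the series.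

What do the four transition states look like? Charges are IAO charges and bond orders are Wiberg bond orders in the IAO basis, at B3LYP-D3(BJ)/def2-SVP. The transition state is early in all four paths. For the ortho connectivity, on average the two forming bonds stand at 29% of their change in bond order at the transition state of the endo ortho path, and on average the two forming bonds stand at 26% of their change in bond order at the transition state of the exo ortho path. For the meta connectivity, on average the two forming bonds stand at 32% of their change in bond order at the transition state of the exo meta path, and on average the two forming bonds stand at 34% of their change in bond order at the transition state of the endo meta path.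

Next, the two forming bonds are set one against the other. C5-C8 is further along than C4-C2 at the transition state of the endo ortho path, and C5-C8 is further along than C4-C2 at the transition state of the exo ortho path. C5-C2 and C4-C8 are about equally far along at the transition state of the exo meta path. Put as one number for each path, in rising order of the synchronicity at the transition state: the exo ortho path, 0.43; the endo ortho path, 0.49; the endo meta path, 0.88; the exo meta path, 0.94.

The two dienophile carbons come next. The calculation places -0.16 e on C8 at the transition state of the endo ortho path and -0.15 e on C2. Beside these stand -0.09 e on C2 at the transition state of the exo meta path and -0.23 e on C8. The third pair is -0.07 e on C2 at the transition state of the endo meta path and -0.24 e on C8. The fourth pair is -0.15 e on C8 at the transition state of the exo ortho path and -0.16 e on C2.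

Turning to the products, in rising order of the reaction energy in electronic energy between the separate, relaxed molecules of the two sides at ωB97M-V/def2-TZVP//B3LYP-D3(BJ)/def2-SVP in the gas phase: the endo meta path, -48.8 kcal/mol; the endo ortho path, -47.4 kcal/mol, and the exo ortho path, -47.3 kcal/mol, and the exo meta path, -47.1 kcal/mol, about the same.

Each path also has a second barrier. The endo ortho path has a barrier of -0.9 kcal/mol in electronic energy above the separated molecules at B3LYP-D3(BJ)/def2-SVP in the gas phase on the endo ortho path. The exo meta path has a barrier of 4.7 kcal/mol in electronic energy above the separated molecules at B3LYP-D3(BJ)/def2-SVP in the gas phase on the exo meta path. The endo meta path has a barrier of 4.9 kcal/mol in electronic energy above the separated molecules at B3LYP-D3(BJ)/def2-SVP in the gas phase on the endo meta path. The exo ortho path has a barrier of -0.9 kcal/mol in electronic energy above the separated molecules at B3LYP-D3(BJ)/def2-SVP in the gas phase on the exo ortho path.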